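I start at the reactant end, with the two molecules as drawn: `CS[Si:8]SC.C1CC1[SiH3:1]>>CS[SiH:8](SC)[SiH2:1]C1CC1`. As drawn, from left to right, this step is an insertion of a silylene into the Si-H bond of a hydrosilane. The silylene in this step bears two groups bonded through sulfur on its silicon.

I read the left side first. The silylene silicon is Si8. It carries two sulfur atoms, each with a methyl group, and it carries no hydrogen. That makes two neighbours on Si8. Now the partner. It holds a three-membered carbon ring. Si1 is attached to that ring and carries three hydrogens. H1 is one of them.

Now the right side. Si8 has four neighbours there: the two sulfur atoms, Si1 and the former H1. Si1 keeps its ring and two hydrogens. I commit to the bookkeeping. Two bonds form, one breaks. Si8-Si1 forms. Si8-H1 forms. Si1-H1 breaks. H1 goes from Si1 to Si8, and Si8 is the atom that gains both new bonds. The carbon ring and both sulfur atoms stay out of the list of changes.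

Three things stay open: how high the path goes, where its transition state lies, and how the bonds move against each other. Before any number, I fix my terms. Unless something else is named, an energy here is an electronic energy at B3LYP-D3(BJ)/def2-SVP in the gas phase and a barrier is counted from the complex of the two partners. By bond order is meant the Wiberg bond order in the IAO basis, by charge the IAO charge.

I follow the path from the reactant end. My eyes stay on Si8-Si1, Si8-H1 and Si1-H1: the point at 26% of the stretch of the path in which the bonds change has an electronic energy at B3LYP-D3(BJ)/def2-SVP in the gas phase of 7.9 kcal/mol above the complex of the two partners, with 3.11 Å for Si8-Si1 (bond order 0.09), 2.18 Å for Si8-H1 (0.13), 1.50 Å for Si1-H1 (0.82).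

How high is the top of the path? The calculation gives a barrier of 20.3 kcal/mol in electronic energy above the complex of the two partners at B3LYP-D3(BJ)/def2-SVP in the gas phase. Beside it stands a barrier of 17.4 kcal/mol in electronic energy above the complex of the two partners at ωB97M-V/def2-TZVP//B3LYP-D3(BJ)/def2-SVP in the gas phase.

Where does the transition state lie? The transition state comes at 75% of the stretch of the path in which the bonds change. How far have the bonds come there? The three forming and breaking bonds have made 62% of their change in bond order at the transition state, on average: by that measure (under 40% early, over 60% late) it is late; where it lies on the way, in per cent of the stretch, is another measure.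

Do the bonds change together or one after the other? Along the path Si8-H1 and Si8-Si1 change together. And where along the path does each bond reach the middle of its change? Si8-Si1 has made half of its change by 71% of the stretch of the path in which the bonds change, Si8-H1 has made half of its change by 70% of that stretch, and Si1-H1 has made half of its change by 70% of that stretch. And the bond that breaks, Si1-H1? Si8-H1 and Si1-H1 are about equally far along at the transition state. At the transition state, Si1-H1 and Si8-Si1 are about equally far along. The path has a single stage.

Now H1 again, between Si1 and Si8: the point at 98% of the stretch of the path in which the bonds change has an electronic energy at B3LYP-D3(BJ)/def2-SVP in the gas phase of 10.6 kcal/mol above the complex of the two partners, with 2.35 Å for Si8-Si1 (bond order 0.86), 1.54 Å for Si8-H1 (0.86), 2.31 Å for Si1-H1 (0.05). The point at 98% of that stretch is not the path's end: its energy stands 35.1 kcal/mol above the minimum at the product end of the path. The calculation gives a reaction energy that comes to -24.5 kcal/mol in electronic energy between the minima at the two ends of the path at B3LYP-D3(BJ)/def2-SVP in the gas phase.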